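Bonds to make and break in `C[N+:1](=[CH2:2])[N-:6]C(=O)C(F)(F)F.CNC(=O)[CH:9]=[CH2:3]>>CNC(=O)[C@H:9]1[N:6](C(=O)C(F)(F)F)[N:1](C)[CH2:2][CH2:3]1`, going by the atom labels. As drawn, from left to right, this step is a 1,3-dipolar cycloaddition of an azomethine imine to an alkene.

New on the product side: C2-C3 and N6-C9, each joining an atom of one partner to an atom of the other. C2-N1 drops to a single bond, and C3-C9 drops to a single bond. No atom or group leaves either partner; every atom of both reactants ends up in the one product.

Left partner, `[CH2:2]=[N+:1](C)[N-:6]C(=O)C(F)(F)F`: N1 carries the formal plus charge, a methyl group and the double bond to C2, a methylene end. N6 is bonded to N1, carries the formal minus charge and bears a trifluoroacetyl group through its carbonyl carbon.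

Right partner, `[CH2:3]=[CH:9]C(=O)NC`: the alkene is C3-C9. C3 is a methylene end with two hydrogens. C9 has one hydrogen and the methylcarbamoyl group, attached through its carbonyl carbon.

The product, `CNC(=O)[C@@H:9]1[CH2:3][CH2:2][N:1](C)[N:6]1C(=O)C(F)(F)F`, is a saturated five-membered ring with two neighbouring nitrogens, and both formal charges are gone. Going round it: C9, N6, N1, C2, C3, and back to C9. C9 is a stereocentre in the product, drawn with a defined configuration, and its four substituents are the hydrogen, the methylcarbamoyl group, N6 and C3.

Each reaction energy is taken between the separate, relaxed molecules of the two sides; the geometries come from B3LYP-D3(BJ)/def2-SVP and stay the same at both levels; the comparison is of electronic energies in the gas phase. This step's reaction energy reads -48.6 kcal/mol at M06-2X/def2-TZVP and -51.4 kcal/mol at ωB97M-V/def2-TZVP; the shift is -2.8 kcal/mol. Over 494 counted steps of this class, the shift has a median of -2.9 kcal/mol, eight of ten from -3.5 kcal/mol to -2.4 kcal/mol; among those counted, this step lies inside that span. For a further step of this class, its reaction energy at M06-2X/def2-TZVP less 2.9 kcal/mol stands for the one at ωB97M-V/def2-TZVP, usually to within 0.6 kcal/mol, that span's farthest reach from its median; the margin is on the shift between the two levels alone, not on how accurate either level is. Worked on this step, -48.6 kcal/mol less 2.9 kcal/mol makes -51.5 kcal/mol; the calculation at ωB97M-V/def2-TZVP has -51.4 kcal/mol; the difference, 0.1 kcal/mol, is inside the margin; if the 2.9 kcal/mol is left out, the gap comes to 2.8 kcal/mol.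

How often such an estimate holds was counted on some computed cases of the class; for further cases it may hold less often.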